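What sits on the reacting atoms? In the reactant `Fc1cc(F)cc(CC[S@H+:1][SiH2-:8])c1`, S1 holds three groups: H1, Si8 and a chain of two methylene carbons. That chain ends on a benzene ring, which bears two fluorine atoms, each meta to the chain. Si8 holds S1 and two hydrogens of its own. S1 is drawn with a formal positive charge and Si8 with a formal negative charge, and the molecule as a whole is neutral.

The step as drawn is `Fc1cc(F)cc(CC[S@H+:1][SiH2-:8])c1>>Fc1cc(F)cc(CC[S:1][SiH3:8])c1`.

The step drawn here, read from left to right, is a shift of a hydrogen from sulfur to silicon in the Lewis adduct of a silylene with a single thiol molecule, the second half of the insertion into the S-H bond, computed in the gas phase.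

Which bonds change? The S1-H1 bond breaks and the Si8-H1 bond forms, both at the same hydrogen. H1 is the one hydrogen on S1 in the reactant.

Which atoms does that hydrogen lie between? S1 and Si8 are directly bonded neighbours in the drawing, and H1 ends on the atom that carries the formal negative charge in the reactant.

What is new in the product `Fc1cc(F)cc(CC[S:1][SiH3:8])c1`? The new bond is Si8-H1. Si8 now bears three hydrogens and S1, S1 bears the chain and Si8, and both atoms are drawn neutral.

Measured from the reactant at its lowest located minimum, the two barriers share one level, B3LYP-D3(BJ)/def2-SVP, which also gave geometries and harmonic frequencies; the gas counts as ideal, 1 atm, 298.15 K; in this class one molecule passes through the saddle point.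

The Gibbs free energy of activation is the electronic barrier plus the changes in zero-point energy and thermal enthalpy, plus the entropy term, which is minus the temperature times the change in entropy.

In free energy the barrier of this step reads 14.5 kcal/mol, in electronic energy 17.1 kcal/mol: they differ by the correction, -2.6 kcal/mol.

Four in five corrections among 141 counted steps of this class fall between -2.8 kcal/mol and -1.7 kcal/mol; the median is -2.2 kcal/mol; the step told here lies inside that range.

With 2.2 kcal/mol taken off, the electronic barrier met the barrier in free energy within 0.6 kcal/mol in at least four of five counted steps; the same serves for a further step of the class.

Applied here the rule yields 14.9 kcal/mol, the calculation 14.5 kcal/mol; that leaves 0.4 kcal/mol, which is inside the margin.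

How often such an estimate holds was counted on some computed cases of the class; for further cases it may hold less often.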